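The bonds to be made and broken can be read from the reaction itself: `Fc1ccccc1C[C:8]#[CH:1].C[S:3][OH:4]>>C[S@:3](/[CH:1]=[CH:8]/Cc1ccccc1F)=[O:4]`. C8-H4 forms, C1-S3 forms, and O4-H4 breaks. As drawn, from left to right, this step is a syn addition of a sulfenic acid to an alkyne over five centres, giving the vinyl sulfoxide.

On the left, the alkyne carbon C1 bears one hydrogen, and its neighbour C8 bears the methylene group that leads to the fluorinated benzene ring. In the second partner S3 stands between a methyl group and O4, and H4 is attached to O4. In the product S3 holds three groups: the methyl group, O4 and C1. The former H4 now stands on C8, so the sulfur and the hydrogen end on the two carbons of the former triple bond, one on each. C8-C1 is drawn triple in the reactant and double in the product, with S3 and H4 on the same side of that double bond, and S3-O4 is drawn single in the reactant and double in the product.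

The saddle point of this step and the minima on both sides were optimised at B3LYP-D3(BJ)/def2-SVP. Every other level in this discussion is a single point on those geometries, and the discussion concerns this one saddle point and these levels alone. Two questions stay open from the structures. How high is the barrier to this exchange of bonds? And how far does that number differ from one level to the next? The setting, unless another is named: electronic energy, B3LYP-D3(BJ)/def2-SVP, the gas phase, with a barrier measured from the complex of the two partners.

The shifts come ahead of the barriers, one level at a time, each counted from the level of the geometry. For the first single point, in electronic energy in the gas phase, the change from B3LYP-D3(BJ)/def2-SVP to M06-2X/def2-TZVP//B3LYP-D3(BJ)/def2-SVP raises the barrier, counted from the complex of the two partners, by 3.5 kcal/mol. Two levels with one functional and two basis sets stand next in the sequence. With the first of these, in electronic energy in the gas phase, the change from B3LYP-D3(BJ)/def2-SVP to PBE0-D3(BJ)/def2-SVP//B3LYP-D3(BJ)/def2-SVP lowers the barrier, counted from the complex of the two partners, by 3.3 kcal/mol. With the second, in electronic energy in the gas phase, the change from B3LYP-D3(BJ)/def2-SVP to PBE0-D3(BJ)/def2-TZVP//B3LYP-D3(BJ)/def2-SVP lowers the barrier, counted from the complex of the two partners, by 4.9 kcal/mol. One level then remains, and in electronic energy in the gas phase, the change from B3LYP-D3(BJ)/def2-SVP to ωB97X-D/def2-SVP//B3LYP-D3(BJ)/def2-SVP raises the barrier, counted from the complex of the two partners, by 3.4 kcal/mol.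

The barriers themselves come now in the same sequence of levels, with the geometry's own level in front. On the geometries optimised at B3LYP-D3(BJ)/def2-SVP, the saddle point's and those of the minima on both sides, the barrier in electronic energy above the complex of the two partners in the gas phase comes to 20.6 kcal/mol at B3LYP-D3(BJ)/def2-SVP, 24.1 kcal/mol at M06-2X/def2-TZVP, 17.3 kcal/mol at PBE0-D3(BJ)/def2-SVP, 15.7 kcal/mol at PBE0-D3(BJ)/def2-TZVP and 24.0 kcal/mol at ωB97X-D/def2-SVP.

There remain the two ends of the path. How does the product side stand against the reactant side at each level? At the level of the geometry, the step has a -15.8 kcal/mol reaction energy at B3LYP-D3(BJ)/def2-SVP in the gas phase, in electronic energy, between the minima at the two ends of the path. The next two levels in the sequence give a -21.0 kcal/mol reaction energy at M06-2X/def2-TZVP//B3LYP-D3(BJ)/def2-SVP in the gas phase, in electronic energy, between the minima at the two ends of the path and a -20.9 kcal/mol reaction energy at PBE0-D3(BJ)/def2-SVP//B3LYP-D3(BJ)/def2-SVP in the gas phase, in electronic energy, between the minima at the two ends of the path. The remaining two give a -30.5 kcal/mol reaction energy at PBE0-D3(BJ)/def2-TZVP//B3LYP-D3(BJ)/def2-SVP in the gas phase, in electronic energy, between the minima at the two ends of the path and a -16.1 kcal/mol reaction energy at ωB97X-D/def2-SVP//B3LYP-D3(BJ)/def2-SVP in the gas phase, in electronic energy, between the minima at the two ends of the path.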